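`CC(=O)c1ccc([C:9]#[N+:4][N-:6][C:2](C(F)(F)F)=[CH2:1])cc1`

Notes on this series, for later. The one position that varies is the group on C9, and five groups are tried there: 4-acetylphenyl, pentafluorophenyl, 4-nitrophenyl, 3-nitrophenyl and 3-(trifluoromethyl)phenyl. The rest of the starting material stays put, and I keep the 4-acetylphenyl member as my reference drawing: `CC(=O)c1ccc([C:9]#[N+:4][N-:6][C:2](C(F)(F)F)=[CH2:1])cc1>>CC(=O)c1ccc([C:9]2=[N:4][N:6]=[C:2](C(F)(F)F)[CH2:1]2)cc1`. The labels are the same in all five, and C9 always means the carbon that bears the phenyl ring.

Reading the drawing atom by atom. C9 is triply bonded to N4, which has a formal plus charge. N4 is bonded to N6, which has a formal minus charge. N6 is bonded to C2, and C2 carries a trifluoromethyl group and a double bond to the methylene end, C1. The chain runs C9, N4, N6, C2, C1, and its two ends are C9 and C1.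

The one bond that forms is C9-C1, and it joins those two ends. Nothing breaks as drawn. The remaining changes are changes of drawn bond order: C9-N4 goes from triple to double, N6-C2 rises to a double bond, and C2-C1 drops to a single bond. C1 keeps both of its hydrogens. Both formal charges are gone from the product, `CC(=O)c1ccc(C2=NN=C(C(F)(F)F)C2)cc1`, a neutral molecule with a five-membered ring that holds both nitrogens. In that ring the methylene carbon stands between the two carbons that bear substituents. Per member there is one step and one saddle point to ask about.

What differs sits on the phenyl ring, and in all five that ring is bonded directly to C9, the carbon that takes up the new bond. The chain from C9 to C1 is drawn identically throughout, trifluoromethyl group on C2 included.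

By drawing, the members fall into three groups. In `[CH2:1]=[C:2]([N-:6][N+:4]#[C:9]c1ccc(C(C)=O)cc1)C(F)(F)F` and `[CH2:1]=[C:2]([N-:6][N+:4]#[C:9]c1ccc([N+](=O)[O-])cc1)C(F)(F)F` a single substituent, an acetyl group and a nitro group respectively, stands opposite the ring carbon attached to C9. In `[CH2:1]=[C:2]([N-:6][N+:4]#[C:9]c1cccc([N+](=O)[O-])c1)C(F)(F)F` and `[CH2:1]=[C:2]([N-:6][N+:4]#[C:9]c1cccc(C(F)(F)F)c1)C(F)(F)F` a single substituent, a nitro group and a trifluoromethyl group respectively, has one ring carbon between it and that attachment carbon. The last of these molecules holds two trifluoromethyl groups, one on the ring and one on C2. Then `C=C([N-][N+]#Cc1c(F)c(F)c(F)c(F)c1F)C(F)(F)F` stands alone, with fluorine on all five free ring carbons, the two next to the attachment carbon included. Cut the other way, the two members with a nitro group form a pair that differ in the place of that group alone.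

Open questions. How high is the barrier to closing C9-C1 in each member? Does moving the nitro group round the ring register in it? Does the ring with five fluorines stand apart from the four with a single substituent?

Now the energies. Energies are given in electronic energy at ωB97M-V/def2-TZVP//B3LYP-D3(BJ)/def2-SVP in the gas phase and a barrier is counted from the reactant at its lowest located minimum, unless something else is named.

In the calculation, the barrier in electronic energy above the reactant at its lowest located minimum at ωB97M-V/def2-TZVP//B3LYP-D3(BJ)/def2-SVP in the gas phase for the 4-acetylphenyl member, 15.5 kcal/mol, and that for the pentafluorophenyl member, 14.8 kcal/mol, are about the same. For the two members with a nitro group, the barrier in electronic energy above the reactant at its lowest located minimum at ωB97M-V/def2-TZVP//B3LYP-D3(BJ)/def2-SVP in the gas phase for the 4-nitrophenyl member, 15.9 kcal/mol, and that for the 3-nitrophenyl member, 15.1 kcal/mol, are about the same. Left over is a 14.9 kcal/mol barrier in electronic energy above the reactant at its lowest located minimum at ωB97M-V/def2-TZVP//B3LYP-D3(BJ)/def2-SVP in the gas phase for the 3-(trifluoromethyl)phenyl member. For the whole set I write down a range of 1.1 kcal/mol between the lowest and the highest value of the barrier in electronic energy above the reactant at its lowest located minimum at ωB97M-V/def2-TZVP//B3LYP-D3(BJ)/def2-SVP in the gas phase in the series.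

Which other quantity changes from member to member along with the barrier? One at a time, and the reaction energy comes next, taken in the order of my drawings. Do these five values line up with the barriers above, or run some other way?

My reference drawing comes with a reaction energy of -48.3 kcal/mol in electronic energy between the reactant and the product, each at its lowest located minimum at ωB97M-V/def2-TZVP//B3LYP-D3(BJ)/def2-SVP in the gas phase for the 4-acetylphenyl member. The ring with five fluorines has a reaction energy of -47.5 kcal/mol in electronic energy between the reactant and the product, each at its lowest located minimum at ωB97M-V/def2-TZVP//B3LYP-D3(BJ)/def2-SVP in the gas phase for the pentafluorophenyl member. With the nitro group opposite the attachment carbon there is a reaction energy of -48.6 kcal/mol in electronic energy between the reactant and the product, each at its lowest located minimum at ωB97M-V/def2-TZVP//B3LYP-D3(BJ)/def2-SVP in the gas phase for the 4-nitrophenyl member. With one ring carbon between the nitro group and the attachment carbon there is a reaction energy of -49.7 kcal/mol in electronic energy between the reactant and the product, each at its lowest located minimum at ωB97M-V/def2-TZVP//B3LYP-D3(BJ)/def2-SVP in the gas phase for the 3-nitrophenyl member. Last in my list stands a reaction energy of -49.2 kcal/mol in electronic energy between the reactant and the product, each at its lowest located minimum at ωB97M-V/def2-TZVP//B3LYP-D3(BJ)/def2-SVP in the gas phase for the 3-(trifluoromethyl)phenyl member.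

The next question is the saddle point itself: where on the path does it lie, and how far apart are the two ends of the chain there? One convention goes down here for everything that touches charges: the bond orders are of Wiberg's kind, in the IAO basis and the charges are IAO charges, at B3LYP-D3(BJ)/def2-SVP. On the position along the path, the transition state is early in all five members.

The distance between the two closing carbons is the number to read, member by member. Three of the members give a C9-C1 distance of 2.38 Å at the transition state of the 4-acetylphenyl member, a C9-C1 distance of 2.36 Å at the transition state of the pentafluorophenyl member and a C9-C1 distance of 2.38 Å at the transition state of the 4-nitrophenyl member. The other two give a C9-C1 distance of 2.39 Å at the transition state of the 3-nitrophenyl member and a C9-C1 distance of 2.38 Å at the transition state of the 3-(trifluoromethyl)phenyl member.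

Then the two ends of the closing bond, each read across the members. C9 bears the group that varies. The next thing to read is the charge on that carbon at the saddle point. Three of the members carry 0.07 e on C9 at the transition state of the 4-acetylphenyl member, 0.05 e on C9 at the transition state of the pentafluorophenyl member and 0.07 e on C9 at the transition state of the 4-nitrophenyl member. The other two carry 0.06 e on C9 at the transition state of the 3-nitrophenyl member and 0.06 e on C9 at the transition state of the 3-(trifluoromethyl)phenyl member.

C1 is the methylene end, at the other end of the chain from the phenyl ring. Its charge is the last thing on my list. Three of the members carry -0.36 e on C1 at the transition state of the 4-acetylphenyl member, -0.34 e on C1 at the transition state of the pentafluorophenyl member and -0.36 e on C1 at the transition state of the 4-nitrophenyl member. The other two carry -0.35 e on C1 at the transition state of the 3-nitrophenyl member and -0.36 e on C1 at the transition state of the 3-(trifluoromethyl)phenyl member.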